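`C[Si-:2](C)[S@H+:4]CCc1ccc(Br)cc1`

One bond to make, Si2-H4, and one to break, S4-H4, stand in this drawing: `C[Si-:2](C)[S@H+:4]CCc1ccc(Br)cc1>>C[SiH:2](C)[S:4]CCc1ccc(Br)cc1`. The step drawn here, read from left to right, is a shift of a hydrogen from sulfur to silicon in the Lewis adduct of a silylene with a single thiol molecule, the second half of the insertion into the S-H bond, computed in the gas phase. The left side is one molecule, with the silylene part and the thiol part already joined through Si2 and S4. It is neutral overall and carries two formal charges, a minus on Si2 and a plus on S4. Two methyl groups sit on Si2. S4 carries H4 and a carbon chain, two methylene groups long, that ends in a benzene ring with bromine at the para position. Counting bonds, Si2 has three on the left and S4 has three as well. The right side is also one molecule, an isomer of the left side: a silyl sulfide with the same chain, and no formal charge is drawn anywhere on it. Si2 has four bonds here, the new one going to the former H4, and S4 has two, having lost H4. H4 leaves one atom and arrives at its direct neighbour: Si2 and S4 are bonded on both sides of the arrow. The level is B3LYP-D3(BJ)/def2-SVP in the gas phase, for geometries and harmonic frequencies too; both reaction energies are differences between the reactant and the product, each at its lowest located minimum, product side less reactant side; the class is one in which one molecule becomes another. For this step the calculation gives a reaction energy of -54.1 kcal/mol in electronic energy and of -53.0 kcal/mol with zero-point energy: its correction is +1.1 kcal/mol. With the count of molecules unchanged no vibration is won from free motion or lost to it; each vibration holds zero-point energy even at absolute zero, and the correction comes from how stiff the vibrations are on either side. Taking every class together, over 17,607 computed steps in which one molecule becomes another, none larger than 26 non-hydrogen atoms, the median of the corrections is 0.0 kcal/mol and four in five fall between -0.9 kcal/mol and +1.9 kcal/mol; without a class to go by, the rule by the count of molecules gives the estimate: the electronic reaction energy itself, with a margin of 1.9 kcal/mol. +0.8 kcal/mol is the median correction of 141 counted steps of this one class; four in five of them lie from +0.7 kcal/mol to +1.0 kcal/mol; the step told here stands over that range. For a further step of the class: add 0.8 kcal/mol to its electronic reaction energy to obtain the one with zero-point energy; margin 0.2 kcal/mol, and at least four in five of the counted corrections lie that near the median; the margins told here describe the correction's spread, not the reaction energy's accuracy. On this step the rule by the count of molecules adds nothing: -54.1 kcal/mol against -53.0 kcal/mol computed, 1.1 kcal/mol apart, inside the count's margin of 1.9 kcal/mol. By the class's median, -54.1 kcal/mol plus 0.8 kcal/mol, the estimate for this step is -53.3 kcal/mol: a gap of 0.3 kcal/mol to the computed -53.0 kcal/mol, outside the class's margin of 0.2 kcal/mol; on this step the class's rule is the closer of the two.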